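What happens to the atoms in this step, and how far does its barrier depend on the way it is calculated?

Let us begin with what sits around the reacting atoms in `CC(=O)OC[CH2:3][C:4](=O)[CH:6]=[N+:7]=[N-:1]>>CC(=O)OC[CH2:3][CH:6]=[C:4]=O.[N:7]#[N:1]`. C4 is a carbonyl carbon, flanked by two other carbons. On one side stands C3, a methylene carbon whose chain runs through a second methylene group to the oxygen of an acetate ester. On the other side stands C6, which bears one hydrogen and the diazo group, with a formal positive charge on N7 and a formal negative charge on N1.

The step drawn here, read from left to right, is a Wolff rearrangement.

Between these labelled atoms, C6-N7 breaks, and N7 and N1 depart as dinitrogen, a separate molecule with a triple bond N7-N1. C3-C4 breaks as well, and C3 moves across to C6, where the new bond C3-C6 forms. C4-C6 rises to a double bond. The organic product is a ketene: C4 now bears only its oxygen and C6, while C6 bears its hydrogen, C3 and C4.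

Barriers from the reactant at its lowest located minimum, in electronic energy, in the gas phase, on geometries optimised at B3LYP-D3(BJ)/def2-SVP. -4.1 kcal/mol: by so much this step's barrier moves from M06-2X/def2-TZVP, 37.3 kcal/mol, to ωB97M-V/def2-TZVP, 33.2 kcal/mol. The moves of 110 steps computed alike in its class have the median -4.0 kcal/mol; the middle eight tenths reach from -4.3 kcal/mol to -3.7 kcal/mol: this step lies inside that span. Take the barrier at M06-2X/def2-TZVP of a next step computed alike and add the median of its class; the barrier at ωB97M-V/def2-TZVP should lie within 0.3 kcal/mol of that: among the steps counted the allowance covered eight of ten or more. Before anything is added, this step's two barriers stand 4.1 kcal/mol apart; with the median added the sum reads 33.3 kcal/mol and misses by 0.1 kcal/mol: within the allowance. This step is itself among the 110 steps counted.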